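The step `C[C:4](=[CH2:8])[C:1](F)=[CH2:9].Fc1c(F)c(F)c(C[CH:6]=[O:7])c(F)c1F>>C[C:4]1=[C:1](F)[CH2:9][O:7][C@@H:6](Cc2c(F)c(F)c(F)c(F)c2F)[CH2:8]1` asks for two new bonds, C8-C6 and C9-O7. As drawn, no bond breaks outright. Instead, C6-O7 drops to a single bond, C8-C4 drops to a single bond, C1-C9 drops to a single bond, and C4-C1 rises to a double bond. The two molecules end up in one ring of six atoms: O7 is bonded to C9 and C6, the methyl group stays on C4, the fluorine stays on C1, and the pentafluorobenzyl group stays on C6.

As drawn, from left to right, this step is a hetero-Diels-Alder reaction of a diene with a heterodienophile.

The saddle point of this step is exo, and in it the reacting atoms form a ring of six atoms. This saddle point and the minima on both sides were optimised at B3LYP-D3(BJ)/def2-SVP, and every other level discussed here is a single point on those structures. Two matters are open. How high is the barrier at the level of the structures, and what reaction energy goes with it? And how far does each number differ from one level to another?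

What follows is electronic energy at B3LYP-D3(BJ)/def2-SVP in the gas phase, with each barrier counted from the separated molecules, wherever nothing else is named. The optimised structures themselves come with a barrier of 22.4 kcal/mol in electronic energy above the separated molecules at B3LYP-D3(BJ)/def2-SVP in the gas phase. The step as a whole carries a reaction energy of -28.1 kcal/mol in electronic energy between the separate, relaxed molecules of the two sides at B3LYP-D3(BJ)/def2-SVP in the gas phase.

What does PBE0-D3(BJ)/def2-TZVP make of these structures? On those geometries the calculation arrives at a barrier of 23.4 kcal/mol in electronic energy above the separated molecules at PBE0-D3(BJ)/def2-TZVP//B3LYP-D3(BJ)/def2-SVP in the gas phase. For the whole step it yields a reaction energy of -31.5 kcal/mol in electronic energy between the separate, relaxed molecules of the two sides at PBE0-D3(BJ)/def2-TZVP//B3LYP-D3(BJ)/def2-SVP in the gas phase. Set against B3LYP-D3(BJ)/def2-SVP, PBE0-D3(BJ)/def2-TZVP//B3LYP-D3(BJ)/def2-SVP moves the barrier, counted from the separated molecules, by 1.0 kcal/mol: the two values count as about the same; both barriers are in electronic energy in the gas phase.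

And M06-2X/def2-TZVP? The same geometries bring a barrier of 29.3 kcal/mol in electronic energy above the separated molecules at M06-2X/def2-TZVP//B3LYP-D3(BJ)/def2-SVP in the gas phase. The whole step then carries a reaction energy of -28.5 kcal/mol in electronic energy between the separate, relaxed molecules of the two sides at M06-2X/def2-TZVP//B3LYP-D3(BJ)/def2-SVP in the gas phase. Set against B3LYP-D3(BJ)/def2-SVP, M06-2X/def2-TZVP//B3LYP-D3(BJ)/def2-SVP raises the barrier, counted from the separated molecules, by 6.9 kcal/mol; both barriers are in electronic energy in the gas phase.

Two levels remain. On those geometries the first of them brings a barrier of 26.4 kcal/mol in electronic energy above the separated molecules at ωB97X-D/def2-SVP//B3LYP-D3(BJ)/def2-SVP in the gas phase. Beside it stands a reaction energy of -33.7 kcal/mol in electronic energy between the separate, relaxed molecules of the two sides at ωB97X-D/def2-SVP//B3LYP-D3(BJ)/def2-SVP in the gas phase. Set against B3LYP-D3(BJ)/def2-SVP, ωB97X-D/def2-SVP//B3LYP-D3(BJ)/def2-SVP raises the barrier, counted from the separated molecules, by 4.0 kcal/mol; both barriers are in electronic energy in the gas phase. On the same geometries the second brings a barrier of 28.0 kcal/mol in electronic energy above the separated molecules at ωB97X-D/6-311+G(d,p)//B3LYP-D3(BJ)/def2-SVP in the gas phase. Beside that stands a reaction energy of -28.4 kcal/mol in electronic energy between the separate, relaxed molecules of the two sides at ωB97X-D/6-311+G(d,p)//B3LYP-D3(BJ)/def2-SVP in the gas phase. Set against B3LYP-D3(BJ)/def2-SVP, ωB97X-D/6-311+G(d,p)//B3LYP-D3(BJ)/def2-SVP raises the barrier, counted from the separated molecules, by 5.6 kcal/mol; both barriers are in electronic energy in the gas phase.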